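`C[C:2]1(C)[C:1](=O)[CH:6]=[C:3]1C(F)F`

State which bonds change in the reaction below, how high its barrier is, where the transition state lies on the path and how many stages that path has.

The bonds to consider are C1-C2, C1-C6, C3-C2 and C6-C3, in the reaction `C[C:2]1(C)[C:1](=O)[CH:6]=[C:3]1C(F)F>>C[C:2](C)=[C:3](C(F)F)[CH:6]=[C:1]=O`. The reactant holds a four-membered ring with a ketone group and a double bond in it. Reading the labels round that ring, C1 bears the oxygen, C2 bears the two methyl groups, C3 bears the difluoromethyl group and C6 bears the one ring hydrogen. C6 is double-bonded to C3 and singly bonded to C1, while C2 closes the ring by its bonds to C1 and C3. On the right-hand side the ring is gone: a chain runs from the two methyl groups on C2 through C3 and C6 to C1 and ends at the oxygen.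

C1-C2 breaks. C1-C6 rises to a double bond, C3-C2 rises to a double bond, and C6-C3 drops to a single bond. No bond forms between atoms that were unbonded in the reactant, so the step has one bond that breaks and three bonds that change order. In the product C1 carries two double bonds, one to oxygen and one to C6. The methyl groups and the difluoromethyl group stay on their atoms.

As drawn, from left to right, this step is an electrocyclic ring opening of a cyclobutenone to a vinylketene.

The structures leave three matters open. How high is the barrier? Where on the path does the transition state stand? How many stages does the path have?

To put numbers on these questions: what follows is electronic energy at B3LYP-D3(BJ)/def2-SVP in the gas phase wherever nothing else is named, with each barrier counted from the minimum at the reactant end of the path. Likewise, by bond order is meant the Wiberg bond order in the IAO basis, by charge the IAO charge.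

C1-C2 is the one bond that breaks. Its length and bond order are the things to look at in the middle of the stretch in which the bonds change. At 50% of the stretch of the path in which the bonds change the electronic energy at B3LYP-D3(BJ)/def2-SVP in the gas phase is 28.3 kcal/mol above the minimum at the reactant end of the path, with C1-C2 at 2.08 Å (bond order 0.43).

Where does the saddle point itself stand? The transition state comes at 51% of the stretch of the path in which the bonds change. Judged by how far the bond changes have come, the transition state is central.

How high is it? For the climb the calculation finds a barrier in electronic energy above the minimum at the reactant end of the path at B3LYP-D3(BJ)/def2-SVP in the gas phase that comes to 28.3 kcal/mol, and beside it stands a barrier in electronic energy above the minimum at the reactant end of the path at ωB97M-V/def2-TZVP//B3LYP-D3(BJ)/def2-SVP in the gas phase that comes to 31.8 kcal/mol.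

Where does the breaking bond reach the midpoint of its own change? C1-C2 reaches half of its change at 46% of the stretch of the path in which the bonds change.

What shape has the profile as a whole? The path has a single stage.

Next comes the far edge of the stretch in which the bonds change. C1-C2 is again the bond in view. At 100% of the stretch of the path in which the bonds change the electronic energy at B3LYP-D3(BJ)/def2-SVP in the gas phase is 16.9 kcal/mol above the minimum at the reactant end of the path, with C1-C2 at 2.54 Å (bond order 0.10). At 100% of that stretch the path is not yet at its end: the energy there lies 19.0 kcal/mol above the minimum at the product end of the path. The step carries a reaction energy in electronic energy between the minima at the two ends of the path at B3LYP-D3(BJ)/def2-SVP in the gas phase that comes to -2.1 kcal/mol.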